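Take the step as drawn: `C[CH:5]([NH:7][O:4][CH:2]=O)[CH:9](C)C>>C/[CH:5]=[NH+:7]/[O-:4].C[CH:9](C)[CH:2]=O`. The forecaster thought at once of a fragmentation in one stroke. C9 would travel from C5 to C2 through a transition-state ring of five atoms: C2, O4, N7, C5 and C9.

Anyone at the bench can read the connections off the drawing. C5 carries a methyl group, N7 and C9, and C9 carries two methyl groups of its own. N7 is joined to O4, and O4 is joined to the formyl carbon C2. C9-C2 forms, C5-C9 breaks and C2-O4 breaks, while C5-N7 rises to a double bond. The two molecules that come away are `C/C=[NH+]/[O-]` and `CC(C)C=O`.

The forecaster judged that carrying a saturated carbon between two carbons in so tight a ring would be costly. It reasoned that the formyl carbon must rehybridise while losing its oxygen. The forecaster assumed that the methyl groups on C9 would help a little, and it thought the nitrogen lone pair would ease the loss of C5-C9. The forecaster concluded that three bonds changing in one stroke with charge on the move would make the step expensive. The forecaster expected both breaking bonds to be stretched considerably at the transition state. They should stay roughly in step with the forming bond. The forecaster expected comparable progress on all three bonds, and it reasoned that a reaction neither strongly downhill nor uphill should have a central transition state.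

Now for what the calculation has to say. For the energies that come next, barriers are counted from the minimum at the reactant end of the path; unless something else is named they are given in electronic energy, in the gas phase, at B3LYP-D3(BJ)/def2-SVP. The saddle point has a single imaginary frequency of 477i cm-1. Its height comes out as a barrier of 92.3 kcal/mol in electronic energy above the minimum at the reactant end of the path at ωB97M-V/def2-TZVP//B3LYP-D3(BJ)/def2-SVP in the gas phase. A second figure is a barrier of 91.5 kcal/mol in electronic energy above the minimum at the reactant end of the path at M06-2X/def2-TZVP//B3LYP-D3(BJ)/def2-SVP in the gas phase. The third figure is a barrier of 85.5 kcal/mol in electronic energy above the minimum at the reactant end of the path at B3LYP-D3(BJ)/def2-SVP in the gas phase. The blind forecast of 45.0 kcal/mol for the barrier in electronic energy above the minimum at the reactant end of the path at B3LYP-D3(BJ)/def2-SVP in the gas phase came out 40.5 kcal/mol too low. The step as a whole carries a 19.0 kcal/mol reaction energy in electronic energy between the minima at the two ends of the path at B3LYP-D3(BJ)/def2-SVP in the gas phase.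

Next, the two bonds that have to go. The carbon-carbon bond starts with C5-C9 at 1.55 Å at the reactant end of the path. The saddle point has C5-C9 at 2.63 Å at the transition state. The forecast of 2.10 Å for C5-C9 came out 0.53 Å too short. The bond to oxygen starts with C2-O4 at 1.34 Å at the reactant end of the path. At the saddle point the structure has C2-O4 at 1.51 Å at the transition state. The forecast of 1.95 Å for C2-O4 came out 0.44 Å too long. The carbon arriving at C2 stands with C9-C2 at 2.13 Å, and the path closes with C9-C2 at 1.52 Å at the product end of the path.

How far has each bond come at the top of the climb? Here the charges are IAO charges and the bond orders are of Wiberg's kind, in the IAO basis. The three bonds being made and broken show a bond order of 0.45 for C9-C2 at the transition state, a bond order of 0.28 for C5-C9 and a bond order of 0.76 for C2-O4. The two ring bonds at nitrogen show a bond order of 1.44 for C5-N7 and a bond order of 1.04 for N7-O4. C9-C2 has covered 45% of the way to its product bond order. On the breaking side, C5-C9 has covered 71% of the way to its product bond order. Alongside it, C2-O4 has covered 37% of the way to its product bond order. At the transition state, C2-O4 is less advanced than C5-C9. The bonds have progressed less evenly than the forecaster expected, with C5-C9 also running ahead of the forming bond. The three forming and breaking bonds have made 51% of their change in bond order on average at the transition state, and the structure has a synchronicity of 0.81 at the transition state. Along the path the bonds change in one stage. As for the place of the top along the path, the blind forecast that the transition state would be central holds: the saddle point is central.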